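Student: In `C[N:9](O)[C:3](=[O:7])[CH:5]=[CH2:1]>>C[N:9](O)[CH2:1][CH:5]=[C:3]=[O:7]`, which bonds change, how firm is the barrier of this step, and what should I allow for on the next one of its kind?

Tutor: The bond N9-C1 has to form and the bond N9-C3 has to break; those are the two bonds that appear or vanish in the drawn structures. What is called its class here: steps of two public data sets, computed anew, whose bonds form, break and change in order between the same elements and in the same pattern as this one's. Let us take the reactant atom by atom, and start at the nitrogen. The molecule is an acrylamide with a substituted nitrogen. N9 carries a methyl group and a hydroxyl group, and its third bond runs to the carbonyl carbon C3. C3 bears O7 through a double bond and is joined to C5 through a single bond. C5 bears one hydrogen and is double-bonded to C1, a methylene end with two hydrogens. The three carbons C3, C5 and C1 form a chain, with N9 on C3 and nothing but hydrogen on C1 beyond C5. Besides the two bonds already named, two of the drawn carbon-carbon bonds change: C5-C1 drops to a single bond, and C3-C5 rises to a double bond. C3-O7 is drawn as a double bond on both sides. The product is a ketene. New in it are the bond from N9 to C1 and the double bond between C3 and C5, which leaves C3 with double bonds to C5 and O7 and with no nitrogen. N9 keeps its methyl and hydroxyl groups. At the saddle point, four of the five labelled atoms, N9, C3, C5 and C1, form a ring, and C3-O7 lies outside it.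

Barriers from the minimum at the reactant end of the path, in electronic energy, in the gas phase, on geometries optimised at B3LYP-D3(BJ)/def2-SVP. The barrier of this step: 59.2 kcal/mol at M06-2X/def2-TZVP; 58.0 kcal/mol at ωB97M-V/def2-TZVP; the move, -1.2 kcal/mol. Its class, 181 steps computed alike, has a median of -1.5 kcal/mol for that change, with eight of ten from -2.2 kcal/mol to -0.9 kcal/mol: this step lies inside that span. What to allow for on a next step of this class computed alike: 0.7 kcal/mol around the barrier at M06-2X/def2-TZVP with the class's median added, as in eight of ten or more of these steps. On this step itself 59.2 kcal/mol with the median added gives 57.7 kcal/mol, 0.3 kcal/mol from the 58.0 kcal/mol at ωB97M-V/def2-TZVP: within that allowance; with nothing added the two barriers lie 1.2 kcal/mol apart; this step is itself among the 181 steps counted.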